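Start with what the drawing gives you: `FC(F)[CH2:3][OH:1].C1CC([N:7]=[CH2:6])C1>>FC(F)[CH:3]=[O:1].C1CC([NH:7][CH3:6])C1`. Look first at C3, the carbon of the alcohol. It carries the hydroxyl oxygen O1, which bears H1, and it also carries H3. Its neighbour is a carbon with two fluorines, the difluoromethyl group. Now look at the other molecule. N7 is double-bonded to C6, a methylene end, and the substituent on N7 is a cyclobutyl group.

The step drawn here, read from left to right, is an uncatalysed transfer of two hydrogens from an alcohol to an imine.

Which bonds must change? You can read that off the labels: H3-C3 and O1-H1 break, while H3-C6 and H1-N7 form. C3-O1 rises to a double bond, and C6-N7 drops to a single bond. So both moving hydrogens, H1 and H3, start on the alcohol.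

What should you look for, with the structures alone in front of you? The forecaster reasoned that no ionic intermediate would appear and that the path should pass a single saddle in one stage. It reasoned that the acidic hydroxyl hydrogen should start toward the basic N7, so H1-N7 should change before H3-C6. The forecaster argued that the stretching of H3-C3 would carry the real cost of the step. The difluoromethyl group was expected to raise the barrier above that of a simple alcohol. The forecaster concluded that the transition state would sit near the middle of the path because the heavy reorganization would belong to the transfer of H3.

Now to the calculation. Unless the sentence names something else, read every energy as electronic energy at B3LYP-D3(BJ)/def2-SVP in the gas phase and every barrier as measured from the complex of the two partners. Bond orders are Wiberg bond orders in the IAO basis and charges are IAO charges.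

How many stages does the path have? The blind forecast that the path would run in one stage holds: the path has a single stage.

Keep your eye on H1 and H3 as you go up the climb. The point at 23% of the stretch of the path in which the bonds change has an electronic energy at B3LYP-D3(BJ)/def2-SVP in the gas phase of 25.1 kcal/mol above the complex of the two partners, with 1.77 Å for H3-C6 (bond order 0.12), 1.31 Å for H1-N7 (0.38), 1.14 Å for H3-C3 (0.81), 1.18 Å for O1-H1 (0.50).

Where does the transition state lie? The transition state comes at 44% of the stretch of the path in which the bonds change. The blind forecast that the transition state would be central holds: the four forming and breaking bonds have made 54% of their change in bond order at the transition state, on average: by that measure (under 40% early, over 60% late) it is central; where it lies on the way, in per cent of the stretch, is another measure.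

Do the bonds change together, or one after the other? The blind forecast that H1-N7 would change before H3-C6 along the path holds: along the path H3-C6 lags behind H1-N7. Compare two of them directly: H1-N7 has made half of its change by 30% of the stretch of the path in which the bonds change, and H3-C6 has made half of its change by 54% of that stretch.

How high is the top of the climb? The calculation gives a barrier of 38.1 kcal/mol at ωB97M-V/def2-TZVP//B3LYP-D3(BJ)/def2-SVP in the gas phase, in electronic energy, above the complex of the two partners. Next to it stands a barrier of 31.6 kcal/mol at B3LYP-D3(BJ)/def2-SVP in the gas phase, in electronic energy, above the complex of the two partners. The blind forecast of 33.0 kcal/mol for the barrier in electronic energy above the complex of the two partners at B3LYP-D3(BJ)/def2-SVP in the gas phase lies 1.4 kcal/mol over the calculated value and counts as a hit. The guess that the stretching of H3-C3 would carry the real cost does not hold at this level: most of the climb from the complex is made while that bond is barely stretched.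

Past the top, look at H3 again, now between C3 and C6. The point at 94% of the stretch of the path in which the bonds change has an electronic energy at B3LYP-D3(BJ)/def2-SVP in the gas phase of 15.3 kcal/mol above the complex of the two partners, with 1.13 Å for H3-C6 (bond order 0.85), 1.02 Å for H1-N7 (0.86), 1.88 Å for H3-C3 (0.08), 1.89 Å for O1-H1 (0.04). The point at 94% of that stretch is not the path's end: its energy stands 6.1 kcal/mol above the minimum at the product end of the path. The step has a 9.2 kcal/mol reaction energy at B3LYP-D3(BJ)/def2-SVP in the gas phase, in electronic energy, between the minima at the two ends of the path.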